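We start at the reactant end of the path, with both partners drawn whole and nothing yet joined between them: `[CH2:4]=[S+:7][O-:1].N#CC[C:8]#[CH:2]>>N#CC[C:8]1=[CH:2][O:1][S:7][CH2:4]1`. As drawn, from left to right, this step is a 1,3-dipolar cycloaddition of a sulfine (a thiocarbonyl oxide) to an alkyne.

Let us read the left-hand side slowly. One partner is `[CH2:4]=[S+:7][O-:1]`. Its carbon, C4, is a methylene end double-bonded to S7, and S7 also carries O1; the formal positive charge stands on S7 and the formal negative charge on O1. The other partner is `[CH:2]#[C:8]CC#N`. Here C8 and C2 share a triple bond; C2 bears one hydrogen, and C8 bears a methylene group that carries the cyano group.

Now the right-hand side, `N#CC[C:8]1=[CH:2][O:1][S:7][CH2:4]1`. We trace the ring around it: C8, C2, O1, S7, C4, and back to C8, five atoms in all. Two bonds form, C4-C8 and O1-C2. So the methylene end of one partner meets the substituted alkyne carbon C8, and the oxygen meets C2, the carbon with the hydrogen. C4-S7 drops to a single bond. C8-C2 is drawn triple on the left and double on the right. The cyano group and its methylene group stand unchanged as a side chain on C8.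

Two conventions go on the board here. Charges are IAO charges and bond orders are Wiberg bond orders in the IAO basis. Unless something else is named, barriers are counted from the complex of the two partners and given in electronic energy, in the gas phase, at B3LYP-D3(BJ)/def2-SVP.

We keep our eyes on C4 and C8, and on O1 and C2. At 1% of the stretch of the path in which the bonds change, the electronic energy at B3LYP-D3(BJ)/def2-SVP in the gas phase is 9.5 kcal/mol above the complex of the two partners, with C4-C8 at 2.66 Å (bond order 0.06), O1-C2 at 2.45 Å (0.07).

The transition state is the next mark on our board. Where does it lie? The transition state lies at 36% of the stretch of the path in which the bonds change. How high does it stand? The calculation arrives at a barrier that comes to 19.5 kcal/mol in electronic energy above the complex of the two partners at B3LYP-D3(BJ)/def2-SVP in the gas phase. Next to it we write a barrier that comes to 27.5 kcal/mol in electronic energy above the complex of the two partners at ωB97M-V/def2-TZVP//B3LYP-D3(BJ)/def2-SVP in the gas phase. How far have the two forming bonds changed at this saddle point? The two forming bonds have made 31% of their change in bond order at the transition state, on average: by that measure (under 40% early, over 60% late) it is early; where it lies on the way, in per cent of the stretch, is another measure. The path has a single stage.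

Along the rest of the stretch we stay with C4-C8 and O1-C2. At 96% of the stretch of the path in which the bonds change, the electronic energy at B3LYP-D3(BJ)/def2-SVP in the gas phase is 43.5 kcal/mol below the complex of the two partners, with C4-C8 at 1.57 Å (bond order 0.98), O1-C2 at 1.49 Å (0.99). From the point at 96% of that stretch the energy has 16.6 kcal/mol yet to fall to the minimum at the product end of the path. For this step we write a reaction energy that comes to -60.1 kcal/mol in electronic energy between the minima at the two ends of the path at B3LYP-D3(BJ)/def2-SVP in the gas phase. Oxidised sulfur needs a larger basis than def2-SVP. On the same geometries the more reliable ωB97M-V/def2-TZVP gives this step a reaction energy of -48.8 kcal/mol.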